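What happens in `C=C[N:7]=[N+:4]=[N-:3].C[C:1]#[C:5]c1ncco1>>C=C[n:7]1[n:4][n:3][c:5](-c2ncco2)[c:1]1C`, how high is the barrier, and what does the transition state look like?

On seeing the two structures, the forecaster thought that the nitrogen chain N7, N4, N3 would add across the carbon-carbon triple bond and close a ring of five atoms. The step drawn here, read from left to right, is a 1,3-dipolar cycloaddition of an azide to an alkyne. Partner A is `C=C[N:7]=[N+:4]=[N-:3]`, which bears N3, N4 and N7, and partner B is `C[C:1]#[C:5]c1ncco1`, which bears C1 and C5.

Read the drawing with me before we go on. N7 carries the vinyl group, C1 carries the methyl group, and C5 carries the oxazolyl ring. The two bonds that must form are N7-C1 and N3-C5, and N4 sits between N7 and N3 in the chain. Keep the two new bonds apart as we go: N7-C1 closes at the methyl end, and N3-C5 closes at the oxazolyl end.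

Now follow the reasoning step by step, with nothing computed yet. The forecaster reasoned that the oxazolyl ring would polarize the triple bond and make C5 the more electrophilic carbon, which is probably mistaken, as this ring should make the far carbon, C1, the more electrophilic one. It mistook N3 for the more nucleophilic end of the azide and N7 for the more electrophilic end, when in an azide the substituted nitrogen, here N7, is the nucleophilic end and the terminal nitrogen is the electrophilic one. The forecaster concluded that joining N3 to C5 and N7 to C1 should pair the two kinds of centre in a complementary way. From that pairing it expected N3-C5 to be noticeably shorter and more advanced than N7-C1 at the transition state. The forecaster expected the vinyl group and the methyl group to add to the lag of N7-C1 as they approach each other. It guessed a separate length for each forming bond on these grounds.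

For the height of the barrier, the forecaster reasoned that the alkyne must bend on the way up. It judged both partners to be only mildly activated, and it guessed a barrier height from these two points. The forecaster pictured a transition state with both new bonds partly formed and the alkyne bent, and it concluded that this transition state would be central.

Hold those thoughts while we turn to the calculation, one question at a time, beginning with the two forming bonds.

The optimised structure has N7-C1 at 2.22 Å at the transition state. The forecast of 2.32 Å for N7-C1 was 0.10 Å too long, which counts as a hit. The other forming bond comes out with N3-C5 at 2.20 Å, and the forecast of 2.18 Å for N3-C5 was 0.02 Å too short, which counts as a hit. For scale, the ring closes with N7-C1 at 1.37 Å at the product end of the path and N3-C5 at 1.37 Å.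

Next, how far have these bonds come? For that we need a measure: the bond orders are of Wiberg's kind, in the IAO basis and the charges are IAO charges, at B3LYP-D3(BJ)/def2-SVP. The two new contacts carry an N7-C1 bond order of 0.25 at the transition state and an N3-C5 bond order of 0.28. The azide chain and the old triple bond stand with an N7-N4 bond order of 1.41, an N4-N3 bond order of 2.16 and a C1-C5 bond order of 2.39. Put as progress, N7-C1 has made 20% of its change in bond order, and N3-C5 has made 22% of its change in bond order. The two forming bonds have made 21% of their change in bond order on average, with a synchronicity of 0.96 at the transition state.

That brings us to the look of the transition state: the blind forecast that the transition state would be central does not hold: this is an early transition state. At the transition state, N3-C5 and N7-C1 are about equally far along, and along the path the bonds change in one stage.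

Last comes the energy, the thing you asked about along with the structure. Energies are given in electronic energy at ωB97M-V/def2-TZVP//B3LYP-D3(BJ)/def2-SVP in the gas phase, unless something else is named, and a barrier is counted from the complex of the two partners. Over the whole step, the calculation gives a -69.0 kcal/mol reaction energy in electronic energy between the minima at the two ends of the path at ωB97M-V/def2-TZVP//B3LYP-D3(BJ)/def2-SVP in the gas phase. The transition state itself stands at a barrier of 26.4 kcal/mol in electronic energy above the complex of the two partners at ωB97M-V/def2-TZVP//B3LYP-D3(BJ)/def2-SVP in the gas phase. The blind forecast of 27.0 kcal/mol for the barrier in electronic energy above the complex of the two partners at ωB97M-V/def2-TZVP//B3LYP-D3(BJ)/def2-SVP in the gas phase was 0.6 kcal/mol too high, which counts as a hit.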